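In `[N-:3]=[N+:1]=[O:6].COC(=O)C1=CC(=O)[CH:8]=[CH:9]C1=O>>COC(=O)C1=CC(=O)[C@@H:8]2[O:6][N:1]=[N:3][C@@H:9]2C1=O`, a ketone carbon stands next to each of the two reacting ring carbons, C8 and C9, and each of these two carries one hydrogen. The step drawn here, read from left to right, is a 1,3-dipolar cycloaddition of nitrous oxide to an alkene.

What are the two molecules? Nitrous oxide, `[N-:3]=[N+:1]=[O:6]`, is a chain of three atoms: N3 at one end with the formal negative charge, N1 in the centre with the formal positive charge, and O6 at the other end. The alkene, `COC(=O)C1=CC(=O)[CH:8]=[CH:9]C1=O`, is a six-membered ring with two ketone groups opposite each other and two ring double bonds, one of them C8-C9. The other double bond joins a ring carbon with one hydrogen to the ring carbon that carries the methyl ester group.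

How do the two ends of the alkene differ? The ketone carbon beside C9 is bonded to the ester-bearing ring carbon. The ketone carbon beside C8 is bonded to the ring carbon with one hydrogen.

Which bonds change? O6-C8 forms at the end of the alkene away from the ester-bearing carbon, and N3-C9 forms at the other end. C8-C9 drops to a single bond, and O6-N1 drops to a single bond.

What is new in the product? In `COC(=O)C1=CC(=O)[C@@H:8]2[O:6][N:1]=[N:3][C@@H:9]2C1=O`, a new ring runs through C8, O6, N1, N3 and C9, and it shares C8-C9 with the six-membered ring. C8 and C9 are now drawn as stereocentres, each keeping its hydrogen.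

Barriers from the separated molecules, in electronic energy, in the gas phase, on geometries optimised at B3LYP-D3(BJ)/def2-SVP.

+3.4 kcal/mol: by so much this step's barrier moves from B3LYP-D3(BJ)/def2-SVP, 25.7 kcal/mol, to B3LYP-D3(BJ)/def2-TZVP, 29.1 kcal/mol.

Over 79 steps of the class, computed alike, that change has a median of +3.5 kcal/mol; its middle eight tenths run from +3.0 kcal/mol to +4.1 kcal/mol: this step lies inside that span.

The barrier at B3LYP-D3(BJ)/def2-TZVP of a next step computed alike is estimated by its barrier at B3LYP-D3(BJ)/def2-SVP with the class's median added, give or take 0.6 kcal/mol: it held in eight of ten or more of these steps.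

This step's own barriers, 25.7 kcal/mol at B3LYP-D3(BJ)/def2-SVP and 29.1 kcal/mol at B3LYP-D3(BJ)/def2-TZVP, differ by 3.4 kcal/mol; once the median is added the distance is 0.1 kcal/mol (the sum: 29.2 kcal/mol): within the allowance.

This step is itself among the 79 steps counted.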